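`CN(C)/[CH:9]=[CH:6]/[CH:4]=[CH2:5].COC(=O)[CH:3]=[CH2:8]`

The forecaster's first thought on seeing the structures was about the two substituents. The forecaster reasoned that the dimethylamino group on C9 would push its lone pair down the conjugated chain and that C5 would become the nucleophilic end. It reasoned that the ester group on C3 should draw density away from C8 and that C8 would be the electrophilic site. From this the forecaster concluded that C5 and C8 should pair up strongly, and that C9-C3 would remain a long contact at the saddle point. The forecaster argued that a pairing of this kind should keep the barrier low for such a ring closure. It reasoned that a ring with one bond still long would mean an early transition state.

What can be read off the drawings alone? Two molecules meet: partner A is `[CH2:5]=[CH:4]/[CH:6]=[CH:9]/N(C)C`, which bears C4, C5, C6 and C9, and partner B is `[CH2:8]=[CH:3]C(=O)OC`, which bears C3 and C8. In the drawn product C5-C8 forms and C9-C3 forms, and a cyclohexene ring results. C4-C6 rises to a double bond. C5-C4 drops to a single bond, C6-C9 drops to a single bond, and C8-C3 drops to a single bond. At the transition state the reacting atoms form a ring of six atoms, in the endo arrangement.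

Which way do the frontier orbitals point? For that the two gaps have to be known, and here the gap from the HOMO of partner B to the LUMO of partner A at B3LYP-D3(BJ)/def2-SVP, 7.4 eV, is larger than the gap from the HOMO of partner A to the LUMO of partner B at B3LYP-D3(BJ)/def2-SVP, 3.6 eV.

The next thing to know is the geometry of the saddle point. How close have C5 and C8 come? The optimised structure has C5-C8 measuring 2.02 Å at the transition state. On this distance, the forecast of 2.05 Å for C5-C8 came out 0.03 Å too long, which counts as a hit. For scale, the same contact ends as C5-C8 measuring 1.54 Å at the product end of the path.

And the other contact? The same structure has C9-C3 measuring 2.71 Å at the transition state. The forecast of 2.85 Å for C9-C3 came out 0.14 Å too long, which counts as a hit. That contact finishes as C9-C3 measuring 1.59 Å at the product end of the path.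

A distance is only a distance; what has to be known next is how much bonding stands behind it. A convention is needed for that: the charges are IAO charges and the bond orders are of Wiberg's kind, in the IAO basis, at B3LYP-D3(BJ)/def2-SVP. With it, the bond order of C5-C8 at the transition state, 0.50, is larger than that of C9-C3, 0.14. Set against the whole change of each bond, C5-C8 stands at 49% of its change in bond order at the transition state, and C9-C3 stands at 14% of its change in bond order. The carbon skeleton around them shows a bond order of 1.40 for C5-C4, a bond order of 1.41 for C4-C6 and a bond order of 1.41 for C6-C9. In partner B the calculation finds a bond order of 1.42 for C8-C3.

Does any intermediate interrupt the path? In the calculation the path has a single stage, and along the path C9-C3 lags behind C5-C8.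

Where on the way from reactants to product does the saddle point stand? The measure is this: on average the two forming bonds stand at 31% of their change in bond order at the transition state. As to its position, the blind forecast that the transition state would be early holds: this is an early transition state.

Only the energies remain, and they need their own convention: unless something else is named, an energy here is an electronic energy at ωB97X-D/def2-TZVP on geometries from B3LYP-D3(BJ)/def2-SVP in the gas phase, and a barrier is counted from the separated molecules. What does the ring closure return? The two sides are separated by a -36.6 kcal/mol reaction energy in electronic energy between the separate, relaxed molecules of the two sides at ωB97X-D/def2-TZVP//B3LYP-D3(BJ)/def2-SVP in the gas phase. How high is the climb to the saddle point? The calculation arrives at a barrier in electronic energy above the separated molecules at ωB97X-D/def2-TZVP//B3LYP-D3(BJ)/def2-SVP in the gas phase that comes to 11.9 kcal/mol. For the height, the blind forecast of 10.0 kcal/mol for the barrier in electronic energy above the separated molecules at ωB97X-D/def2-TZVP//B3LYP-D3(BJ)/def2-SVP in the gas phase came out 1.9 kcal/mol too low, which counts as a hit.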